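`N#CCC1(CC#N)C[C:3](=[O+:6][O-:4])C1`

How much energy does it take for the terminal oxygen O4 to bond to C3, the carbon that already holds its neighbour O6? The step as drawn is `N#CCC1(CC#N)C[C:3](=[O+:6][O-:4])C1>>N#CCC1(CC#N)C[C:3]2(C1)[O:6][O:4]2`.

The step drawn here, read from left to right, is a closure of a carbonyl oxide to a dioxirane.

Start with what the drawing gives. The reactant holds a four-membered carbon ring. One ring carbon bears two cyanomethyl groups. C3 stands across the ring from that carbon, with a methylene group on each side, and it carries a double bond to O6. O6 bears the formal positive charge, and O4, joined to O6, bears the formal negative charge. The product holds a three-membered ring of one carbon and two oxygens, spiro to the four-membered ring. Reading across the arrow, C3-O4 forms and C3-O6 drops to a single bond. No bond is drawn as breaking.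

That leaves several things to establish, and the drawing settles none of them. What distance separates the two atoms at the saddle point? C3-O4 at 2.03 Å at the transition state stands in the optimised structure, and the closed ring has C3-O4 at 1.38 Å at the product end of the path.

Distance alone says little about bonding, so the electrons need a measure too. By bond order is meant the Wiberg bond order in the IAO basis, by charge the IAO charge, at B3LYP-D3(BJ)/def2-SVP. The saddle point shows a C3-O4 bond order of 0.32 at the transition state and a C3-O6 bond order of 1.41. How far along is the new bond, then? C3-O4 stands at 3% of its change in bond order, and the saddle point is early.

Does charge shift on the two atoms that are joining? The calculation places a charge of 0.30 e on C3 at the reactant end of the path and then a charge of 0.43 e on C3 at the transition state. The oxygen end carries a charge of -0.44 e on O4 at the reactant end of the path and then a charge of -0.44 e on O4 at the transition state.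

Is there any intermediate stop on the way to the ring? Along the path the bonds change in one stage.

Now the height asked about at the start. The level is ωB97X-D/def2-SVP//B3LYP-D3(BJ)/def2-SVP in the gas phase, the energies are given in electronic energy and a barrier is counted from the reactant at its lowest located minimum, unless something else is named. Crossing this saddle point takes a barrier of 20.8 kcal/mol at ωB97X-D/def2-SVP//B3LYP-D3(BJ)/def2-SVP in the gas phase, in electronic energy, above the reactant at its lowest located minimum.

Where does the step end? The closure comes out with a reaction energy of -27.0 kcal/mol at ωB97X-D/def2-SVP//B3LYP-D3(BJ)/def2-SVP in the gas phase, in electronic energy, between the reactant and the product, each at its lowest located minimum.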